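`CC(C)O[C@@H:8]([CH2:9][CH:4]=[CH2:5])[CH:7]=[CH2:3]`

Two sigma bonds define this rearrangement: C5-C3 forms between the two terminal alkene carbons, and C9-C8 breaks between the allylic methylene and the carbon that bears the isopropoxy group. Around them the pi bonds change places. C4-C9 rises to a double bond and C8-C7 rises to a double bond, while C5-C4 drops to a single bond and C7-C3 drops to a single bond. The reactant `CC(C)O[C@@H:8]([CH2:9][CH:4]=[CH2:5])[CH:7]=[CH2:3]` thereby becomes `CC(C)O/[CH:8]=[CH:7]/[CH2:3][CH2:5][CH:4]=[CH2:9]`, in which the oxygen stands on the new C8-C7 double bond and the chain ends in a vinyl group. The full change is written as `CC(C)O[C@@H:8]([CH2:9][CH:4]=[CH2:5])[CH:7]=[CH2:3]>>CC(C)O/[CH:8]=[CH:7]/[CH2:3][CH2:5][CH:4]=[CH2:9]`. At the saddle point the reacting atoms C3, C7, C8, C9, C4 and C5 form a ring of six atoms, and the located structure has the boat shape.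

The case is of interest here for a narrow reason of method. The saddle point and the minima on both sides were optimised once, and each further level is a single point on those geometries. Two questions are then open. By how much does the barrier of this one step differ when the level is exchanged? And what does each level give for the barrier itself? For what comes next, the level is B3LYP-D3(BJ)/def2-SVP in the gas phase and the energies are given in electronic energy, unless something else is named; a barrier is counted from the reactant at its lowest located minimum.

The shifts are taken level by level, starting from the geometry's own. For the first alternative, in electronic energy in the gas phase, the change from B3LYP-D3(BJ)/def2-SVP to M06-2X/6-31G(d)//B3LYP-D3(BJ)/def2-SVP raises the barrier, counted from the reactant at its lowest located minimum, by 6.4 kcal/mol. For the second, in electronic energy in the gas phase, the change from B3LYP-D3(BJ)/def2-SVP to ωB97X-D/6-311+G(d,p)//B3LYP-D3(BJ)/def2-SVP raises the barrier, counted from the reactant at its lowest located minimum, by 8.3 kcal/mol. For the third, in electronic energy in the gas phase, the change from B3LYP-D3(BJ)/def2-SVP to ωB97M-V/def2-TZVP//B3LYP-D3(BJ)/def2-SVP raises the barrier, counted from the reactant at its lowest located minimum, by 8.8 kcal/mol. These statements concern this saddle point and these levels alone; nothing is claimed about which number is the right one.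

The barriers themselves come next, in the same order. The optimisation level yields a 38.3 kcal/mol barrier in electronic energy above the reactant at its lowest located minimum at B3LYP-D3(BJ)/def2-SVP in the gas phase. The first single point has a 44.7 kcal/mol barrier in electronic energy above the reactant at its lowest located minimum at M06-2X/6-31G(d)//B3LYP-D3(BJ)/def2-SVP in the gas phase. The second single point comes out as a 46.6 kcal/mol barrier in electronic energy above the reactant at its lowest located minimum at ωB97X-D/6-311+G(d,p)//B3LYP-D3(BJ)/def2-SVP in the gas phase. The third assigns the step a 47.1 kcal/mol barrier in electronic energy above the reactant at its lowest located minimum at ωB97M-V/def2-TZVP//B3LYP-D3(BJ)/def2-SVP in the gas phase.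

What remains is the energy balance between the two isomers, again level by level. The calculation finds a -3.8 kcal/mol reaction energy in electronic energy between the separate, relaxed molecules of the two sides at B3LYP-D3(BJ)/def2-SVP in the gas phase. The first single point returns a -3.5 kcal/mol reaction energy in electronic energy between the separate, relaxed molecules of the two sides at M06-2X/6-31G(d)//B3LYP-D3(BJ)/def2-SVP in the gas phase. Next stands a -2.9 kcal/mol reaction energy in electronic energy between the separate, relaxed molecules of the two sides at ωB97X-D/6-311+G(d,p)//B3LYP-D3(BJ)/def2-SVP in the gas phase. The series closes with a -2.2 kcal/mol reaction energy in electronic energy between the separate, relaxed molecules of the two sides at ωB97M-V/def2-TZVP//B3LYP-D3(BJ)/def2-SVP in the gas phase.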